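`N#C[C:6]([CH:5]=[CH2:1])=[CH2:7].CC(C)[CH:9]=[O:8]`

The reacting atoms form a ring of six atoms at the transition state, endo in shape: C1, C5, C6 and C7 come from the diene `[CH2:1]=[CH:5][C:6](=[CH2:7])C#N`, C9 and O8 from the aldehyde `CC(C)[CH:9]=[O:8]`. Two new bonds close this ring, C7-C9 and C1-O8. On the way to the product `CC(C)[C@@H:9]1[CH2:7][C:6](C#N)=[CH:5][CH2:1][O:8]1`, C6-C5 rises to a double bond, C7-C6 drops to a single bond, C5-C1 drops to a single bond, and C9-O8 drops to a single bond. The cyano group stays on C6 and the isopropyl group stays on C9. How high is the barrier of this step? Does one saddle point carry one number, or several, and what separates them? Barriers are counted from the separated molecules; unless something else is named they are given in electronic energy, in the gas phase, at ωB97M-V/def2-TZVP//B3LYP-D3(BJ)/def2-SVP. On that footing the step has a barrier in electronic energy above the separated molecules at ωB97M-V/def2-TZVP//B3LYP-D3(BJ)/def2-SVP in the gas phase that comes to 26.1 kcal/mol. The next kind of energy brings in the zero-point energy, and the step then has a barrier in electronic energy with zero-point energy above the separated molecules at ωB97M-V/def2-TZVP//B3LYP-D3(BJ)/def2-SVP in the gas phase that comes to 28.2 kcal/mol. Enthalpy comes next, with a barrier in enthalpy above the separated molecules at ωB97M-V/def2-TZVP//B3LYP-D3(BJ)/def2-SVP in the gas phase that comes to 27.2 kcal/mol. The free energy of activation is the difference in Gibbs free energy between the transition state and the separated reactants at a given temperature and standard state. The harmonic treatment yields a barrier in free energy (harmonic, 1 atm) above the separated molecules at ωB97M-V/def2-TZVP//B3LYP-D3(BJ)/def2-SVP in the gas phase that comes to 41.8 kcal/mol. A change of standard state alone yields a barrier in free energy (harmonic, 1 M) above the separated molecules at ωB97M-V/def2-TZVP//B3LYP-D3(BJ)/def2-SVP in the gas phase that comes to 39.9 kcal/mol. Treating the low modes differently yields a barrier in free energy (low modes after Grimme, 1 atm) above the separated molecules at ωB97M-V/def2-TZVP//B3LYP-D3(BJ)/def2-SVP in the gas phase that comes to 42.3 kcal/mol. With both changes the step has a barrier in free energy (low modes after Grimme, 1 M) above the separated molecules at ωB97M-V/def2-TZVP//B3LYP-D3(BJ)/def2-SVP in the gas phase that comes to 40.4 kcal/mol. The same passage can be made at the level of the geometry, where going from electronic energy to electronic energy with zero-point energy at B3LYP-D3(BJ)/def2-SVP in the gas phase raises the barrier, counted from the separated molecules, by 2.1 kcal/mol, and going from electronic energy to free energy (low modes after Grimme, 1 M) at B3LYP-D3(BJ)/def2-SVP in the gas phase raises the barrier, counted from the separated molecules, by 14.2 kcal/mol. The geometries can also stay fixed while the level changes. The barrier in electronic energy above the separated molecules in the gas phase, always with the saddle point and the minima on both sides as optimised at B3LYP-D3(BJ)/def2-SVP, comes to 20.5 kcal/mol at B3LYP-D3(BJ)/def2-SVP, 24.0 kcal/mol at B3LYP-D3(BJ)/def2-TZVP, 25.9 kcal/mol at ωB97X-D/6-311+G(d,p), 24.2 kcal/mol at ωB97X-D/def2-SVP and 26.1 kcal/mol at ωB97M-V/def2-TZVP. Set against the geometry's own level, in electronic energy in the gas phase, the change from B3LYP-D3(BJ)/def2-SVP to B3LYP-D3(BJ)/def2-TZVP//B3LYP-D3(BJ)/def2-SVP raises the barrier, counted from the separated molecules, by 3.6 kcal/mol. Two further shifts belong beside it: in electronic energy in the gas phase, the change from B3LYP-D3(BJ)/def2-SVP to ωB97X-D/def2-SVP//B3LYP-D3(BJ)/def2-SVP raises the barrier, counted from the separated molecules, by 3.7 kcal/mol, and in electronic energy in the gas phase, the change from B3LYP-D3(BJ)/def2-SVP to ωB97X-D/6-311+G(d,p)//B3LYP-D3(BJ)/def2-SVP raises the barrier, counted from the separated molecules, by 5.4 kcal/mol. Solvent enters last, with two continuum models of one medium: going from the gas phase to a conductor-like polarizable continuum model of acetonitrile at B3LYP-D3(BJ)/def2-SVP, in electronic energy, raises the barrier, counted from the separated molecules, by 1.8 kcal/mol, and going from the gas phase to the SMD (solvation model based on density) continuum model of acetonitrile at B3LYP-D3(BJ)/def2-SVP, in electronic energy, raises the barrier, counted from the separated molecules, by 1.1 kcal/mol. For a second medium, again with two continuum models, going from the gas phase to a conductor-like polarizable continuum model of toluene at B3LYP-D3(BJ)/def2-SVP, in electronic energy, moves the barrier, counted from the separated molecules, by 0.9 kcal/mol, which counts as about the same, and going from the gas phase to the SMD (solvation model based on density) continuum model of toluene at B3LYP-D3(BJ)/def2-SVP, in electronic energy, moves the barrier, counted from the separated molecules, by 0.9 kcal/mol, which counts as about the same.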